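`CO[C:7]1=[C:5]([Si](C)(C)C)[CH2:2][O:6][C:9](=O)[CH2:8]1`

A methoxy group sits on C7 and a trimethylsilyl group on C5, the two carbons of the ring double bond. C2 is a methylene group bound to the ring oxygen O6. C8 is a methylene group bound to the carbonyl carbon C9 and also to C7. The reactant `COC1=C([Si](C)(C)C)COC(=O)C1` is a six-membered lactone. The step as drawn runs `CO[C:7]1=[C:5]([Si](C)(C)C)[CH2:2][O:6][C:9](=O)[CH2:8]1>>CO[C:7]([C:5]([Si](C)(C)C)=[CH2:2])=[CH2:8].O=[C:9]=[O:6]`. The step drawn here, read from left to right, is a retro-hetero-Diels-Alder loss of carbon dioxide from a 3,6-dihydro-2-pyranone to a diene. C8-C9 breaks and C2-O6 breaks, so C9 leaves with O6 and the carbonyl oxygen as carbon dioxide. C8-C7, C5-C2 and C9-O6 each rise to a double bond, while C7-C5 drops to a single bond. The diene left behind carries the methoxy and trimethylsilyl groups on its two inner carbons, with C2 and C8 as its methylene ends.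

The forecaster reasoned that cycloreversions of six-membered lactones need strong heating, and it reasoned that this would put the barrier above those of simpler retro-cycloadditions. The methoxy and trimethylsilyl groups were expected to lower the barrier a little. The forecaster argued that the extrusion would trade two strong single bonds for one carbon-oxygen pi bond and the conjugation of the diene. The forecaster judged carbon dioxide extremely stable and concluded that the electronic reaction energy should be slightly positive.

What follows is electronic energy at ωB97M-V/def2-TZVP on geometries from B3LYP-D3(BJ)/def2-SVP in the gas phase wherever nothing else is named, with each barrier counted from the reactant at its lowest located minimum. On the geometries optimised at B3LYP-D3(BJ)/def2-SVP, the saddle point's and those of the minima on both sides, the barrier in electronic energy above the reactant at its lowest located minimum in the gas phase comes to 28.9 kcal/mol at B3LYP-D3(BJ)/def2-SVP, 33.8 kcal/mol at M06-2X/6-311+G(d,p), 33.7 kcal/mol at PBE0-D3(BJ)/def2-SVP and 33.0 kcal/mol at ωB97M-V/def2-TZVP. The blind forecast of 41.0 kcal/mol for the barrier in electronic energy above the reactant at its lowest located minimum at ωB97M-V/def2-TZVP//B3LYP-D3(BJ)/def2-SVP in the gas phase lies 8.0 kcal/mol over the calculated value. Two of these levels can be read against the level of the geometries. Going from B3LYP-D3(BJ)/def2-SVP to M06-2X/6-311+G(d,p)//B3LYP-D3(BJ)/def2-SVP, in electronic energy in the gas phase, raises the barrier, counted from the reactant at its lowest located minimum, by 4.9 kcal/mol. Likewise, going from B3LYP-D3(BJ)/def2-SVP to PBE0-D3(BJ)/def2-SVP//B3LYP-D3(BJ)/def2-SVP, in electronic energy in the gas phase, raises the barrier, counted from the reactant at its lowest located minimum, by 4.8 kcal/mol.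

The last setting to vary is the medium. Going from the gas phase to a conductor-like polarizable continuum model of acetonitrile at B3LYP-D3(BJ)/def2-SVP, in electronic energy, lowers the barrier, counted from the reactant at its lowest located minimum, by 4.2 kcal/mol, and going from the gas phase to the SMD (solvation model based on density) continuum model of acetonitrile at B3LYP-D3(BJ)/def2-SVP, in electronic energy, lowers the barrier, counted from the reactant at its lowest located minimum, by 3.0 kcal/mol. For the other solvent, going from the gas phase to a conductor-like polarizable continuum model of toluene at B3LYP-D3(BJ)/def2-SVP, in electronic energy, lowers the barrier, counted from the reactant at its lowest located minimum, by 2.2 kcal/mol, and going from the gas phase to the SMD (solvation model based on density) continuum model of toluene at B3LYP-D3(BJ)/def2-SVP, in electronic energy, lowers the barrier, counted from the reactant at its lowest located minimum, by 1.1 kcal/mol.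

What remains is where the step leads. The path ends with a reaction energy in electronic energy between the minima at the two ends of the path at ωB97M-V/def2-TZVP//B3LYP-D3(BJ)/def2-SVP in the gas phase that comes to -2.8 kcal/mol. The step shows a reaction energy in electronic energy between the minima at the two ends of the path at B3LYP-D3(BJ)/def2-SVP in the gas phase that comes to -3.4 kcal/mol. The two sides show a reaction energy in electronic energy between the separate, relaxed molecules of the two sides at ωB97M-V/def2-TZVP//B3LYP-D3(BJ)/def2-SVP in the gas phase that comes to 1.2 kcal/mol. The blind forecast of 6.0 kcal/mol for the reaction energy in electronic energy between the separate, relaxed molecules of the two sides at ωB97M-V/def2-TZVP//B3LYP-D3(BJ)/def2-SVP in the gas phase lies 4.8 kcal/mol over the calculated value.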